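`C/[CH:9]=[CH:8]/[CH:7]=[CH:6]\[C:4](C=O)=[C:1]=O`

Bonds to make and break, by label: C1-C9 forms in `C/[CH:9]=[CH:8]/[CH:7]=[CH:6]\[C:4](C=O)=[C:1]=O>>C[C@@H:9]1[CH:8]=[CH:7][CH:6]=[C:4](C=O)[C:1]1=O`. The step drawn here, read from left to right, is a six-electron ring closure of a dienylketene to a cyclohexa-2,4-dienone. On the left stands an open chain. C9 carries a methyl group and is double-bonded to C8, C8 is singly bonded to C7, C7 is double-bonded to C6, and C6 is singly bonded to C4. C4 bears a formyl group and is double-bonded to C1, the ketene carbon, which is double-bonded to its oxygen. As drawn, nothing breaks outright: the bond changes come down to one new bond and a shift of the double bonds. C1-C9 closes a six-membered ring that runs C1, C4, C6, C7, C8, C9. C1-C4 drops to a single bond, C4-C6 rises to a double bond, C6-C7 drops to a single bond, C7-C8 rises to a double bond, and C8-C9 drops to a single bond. On the right, C1 is a ring ketone carbon, bonded to C4 and C9, and the formyl group on C4 stands next to it. C9 now has four different partners: C1, C8, the methyl group and a hydrogen. It is drawn as a stereocentre with a defined configuration.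

Reaction energies are differences between the reactant and the product, each at its lowest located minimum; the energies are electronic, in the gas phase; both levels are run on one set of geometries, from B3LYP-D3(BJ)/def2-SVP. For this step the calculation gives a reaction energy of -21.3 kcal/mol at B3LYP-D3(BJ)/def2-SVP and of -17.5 kcal/mol at B3LYP-D3(BJ)/def2-TZVP: the reaction energy shifts by +3.8 kcal/mol. Within the class, over 127 counted steps, the same change of level shifts the reaction energy by +3.3 kcal/mol in the median, by +2.5 kcal/mol to +4.2 kcal/mol in eight of ten; this step, one of those counted, lies inside that span. On a further step of the class, its reaction energy at B3LYP-D3(BJ)/def2-SVP plus 3.3 kcal/mol stands for the one at B3LYP-D3(BJ)/def2-TZVP, with a margin of 0.9 kcal/mol (how far that span reaches from its median); it is the shift's spread that the margin measures: how near either level comes to the true value is another matter. Worked on this step, -21.3 kcal/mol plus 3.3 kcal/mol makes -18.0 kcal/mol, against -17.5 kcal/mol at B3LYP-D3(BJ)/def2-TZVP; the two values lie 0.5 kcal/mol apart, inside the margin.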